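A copper complex meets an aryl bromide in this step: `[O-][n+]1onc2ccc(/C=C\[S@@+]([O-])c3cc[c:4]([Br:1])cc3)cc21.[Cu:3]<-1(<-[n]2c(cc(C(C)(C)C)cc2)-c2[n]1ccc(c2)C(C)(C)C)[N:2]1C(CCC1)=O>>[Cu:3]<-1([N:2]2C(=O)CCC2)([Br:1])([c:4]2ccc(cc2)[S@@+](/C=C\c2cc3[n+](onc3cc2)[O-])[O-])<-[n]2ccc(cc2-c2cc(C(C)(C)C)cc[n]12)C(C)(C)C`. As the drawing has it, Cu3-C4 and Cu3-Br1 form, and C4-Br1 breaks. What happens here is the cleavage of an aryl-halogen bond at a neutral copper complex, an oxidative addition. In the starting complex Cu3 bears di-tert-butylbipyridine and a deprotonated pyrrolidinone. Behind both energies and geometries stands the neural network potential OrbMol v2. The aryl ring holds Br1 at C4, and the ring position opposite C4 carries a sulfur bearing an oxygen, from which a vinyl link runs to a benzofuroxan. N2 sits next to the carbonyl carbon of its ring, and a tert-butyl group sits on each pyridine ring. An arrow in the drawing is a bond whose two electrons come from the ligand. At the start the two drawn molecules form a single complex. The aryl halide is not yet bound to Cu3 at the start, and its approach is part of the climb. The complex was taken as a singlet throughout.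

The forecaster saw the structures, the type of step, the method and a remark on the start, and no number. The forecaster began with an electron-rich copper centre holding a neutral bipyridine, which gave modest support, and an anionic amidate nitrogen, which lifted the filled metal orbitals and supplied the main push toward oxidation. The tert-butyl groups were judged to donate a little and to sit too far off to get in the way. Univalent copper, with its filled d shell, resists the trivalent state, and the forecaster therefore looked for a tall barrier and an uphill step, ending in a crowded copper species with a weak, long bond to Br1, and with nothing in the gas phase to support a polar top. The sulfur group opposite Br1, a cationic sulfur with an anionic oxygen, was taken as an electron withdrawer that lowered the carbon-bromine antibonding orbital and eased charge flow from metal to ring, trimming the barrier. The distant vinyl and benzofuroxan unit was read as a further acceptor, though stacking in the starting arrangement could win back a little of that climb. The forecaster judged a carbon-bromine bond stronger than a carbon-iodine one, and it kept its estimate up on that account. It reasoned that an uphill step pointed to a late top in which C4 sat between Cu3 and Br1, with Cu3-C4 almost formed and C4-Br1 stretched well past its normal length.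

Turning to the calculation, the energies come first. OrbMol v2 aims to copy ωB97M-V/def2-TZVPD, and a small network trained at this level on like steps corrected the electronic energies. The electronic energies hold no zero-point energy. Counting starts at the starting form, in gas-phase electronic energy. The step takes a climb of 31.1 kcal/mol to the saddle point. The start is one located arrangement of the partners, in one conformer, which need not be the lowest. The step ends 18.2 kcal/mol above its start. The forecast of 26.0 kcal/mol for the barrier was 5.1 kcal/mol too low. The forecast of 14.0 kcal/mol for the end minus the start lay 4.2 kcal/mol too low.

Now the geometry, atom by atom. C4-Br1 is 1.89 Å at the outset, 2.23 Å at the top and 3.04 Å at the finish. For C4-Br1 at the saddle point the guess stood at 2.20 Å, 0.03 Å too short. Cu3-C4 is 2.04 Å at the top and 1.89 Å at the finish. The guess for Cu3-C4 at the transition state, 2.00 Å, turned out 0.04 Å too short. Cu3-Br1 is 2.40 Å at the top and 2.35 Å at the finish. Cu3-N2 goes from 1.95 Å at the top to 1.88 Å at the finish. The angles at the metal complete the picture. The angle C4-Cu3-Br1 moves from 60° at the top to 91° at the finish, and the angle N2-Cu3-C4 passes from 92° at the top to 80° at the finish. Only this step of the cycle was calculated. One nitrogen of the chelating ligand is held only loosely by copper once this step has ended.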